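Start with what sits on the reacting atoms. In `C1CC1[N+:4](=[CH2:8])[O-:1]` the nitrogen N4 carries a cyclopropyl ring, a formally negative oxygen O1 and a plain methylene end, C8. In `N#C[C:3](C#N)=[CH2:9]` the carbon C3 bears both cyano groups, and its neighbour C9 is again a bare methylene. The product `N#C[C:3]1(C#N)[CH2:8][N:4](C2CC2)[O:1][CH2:9]1` holds a new ring of five atoms. To get there, C8-C3 forms and O1-C9 forms, while C8-N4 drops to a single bond and C3-C9 drops to a single bond.

How high should the climb be? The forecaster reasoned that the nitrone would push electrons from its filled orbital into the empty orbital of the dicyano alkene. It thought that the oxygen end and the bare methylene end of the alkene would pair well. The forecaster argued that negative charge building on the carbon with the two cyano groups would be spread over them, and that this should bring the barrier below that of a plain alkene. For the reaction energy, the forecaster reasoned that trading pi bonds for two sigma bonds should release a good deal of energy. It pictured the new ring as a comfortable one.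

Now to the numbers, and a convention is needed at the outset: barriers are counted from the separated molecules; unless something else is named they are given in electronic energy, in the gas phase, at ωB97M-V/def2-TZVP//B3LYP-D3(BJ)/def2-SVP. For this saddle point the calculation gives a barrier of 0.5 kcal/mol in electronic energy above the separated molecules at ωB97M-V/def2-TZVP//B3LYP-D3(BJ)/def2-SVP in the gas phase. On the height of the climb, the blind forecast of 10.0 kcal/mol for the barrier in electronic energy above the separated molecules at ωB97M-V/def2-TZVP//B3LYP-D3(BJ)/def2-SVP in the gas phase came out 9.5 kcal/mol too high. The overall balance is a reaction energy in electronic energy between the separate, relaxed molecules of the two sides at ωB97M-V/def2-TZVP//B3LYP-D3(BJ)/def2-SVP in the gas phase that comes to -31.8 kcal/mol. The blind forecast of -31.0 kcal/mol for the reaction energy in electronic energy between the separate, relaxed molecules of the two sides at ωB97M-V/def2-TZVP//B3LYP-D3(BJ)/def2-SVP in the gas phase came out 0.8 kcal/mol too high, which counts as a hit.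

The same saddle point can be quoted from another starting point. The two partners form a complex on the way in, and from there the optimised structures yield a barrier of 9.8 kcal/mol in electronic energy above the complex of the two partners at ωB97M-V/def2-TZVP//B3LYP-D3(BJ)/def2-SVP in the gas phase. At the geometry's own level, counted from the complex of the two partners the barrier in electronic energy at B3LYP-D3(BJ)/def2-SVP in the gas phase is 11.6 kcal/mol higher than counted from the separated molecules. Keep basis-set superposition in mind: with a double-zeta basis, partners that sit close use each other's basis functions, so the complex and the saddle point both come out a few kcal/mol too low relative to the separated molecules.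

What do other levels make of the same geometries? Set side by side, with the saddle point and the minima on both sides kept as optimised at B3LYP-D3(BJ)/def2-SVP, the barrier in electronic energy above the separated molecules in the gas phase comes to -2.0 kcal/mol at B3LYP-D3(BJ)/def2-SVP, -1.3 kcal/mol at M06-2X/6-311+G(d,p), 0.2 kcal/mol at M06-2X/def2-TZVP, -4.9 kcal/mol at PBE0-D3(BJ)/def2-SVP and 0.5 kcal/mol at ωB97M-V/def2-TZVP. Taking the shifts one at a time, going from B3LYP-D3(BJ)/def2-SVP to M06-2X/6-311+G(d,p)//B3LYP-D3(BJ)/def2-SVP, in electronic energy in the gas phase, moves the barrier, counted from the separated molecules, by 0.6 kcal/mol, which counts as about the same. In the triple-zeta variant of that functional, going from B3LYP-D3(BJ)/def2-SVP to M06-2X/def2-TZVP//B3LYP-D3(BJ)/def2-SVP, in electronic energy in the gas phase, raises the barrier, counted from the separated molecules, by 2.1 kcal/mol. As for the remaining functional, going from B3LYP-D3(BJ)/def2-SVP to PBE0-D3(BJ)/def2-SVP//B3LYP-D3(BJ)/def2-SVP, in electronic energy in the gas phase, lowers the barrier, counted from the separated molecules, by 2.9 kcal/mol.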